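The forecaster saw the drawn structures, the list of bonds that change, and the level and medium of the calculation. It saw no geometry, no energy and no bond order. The reaction is `O[C@@H]1C[C@@H:5]1[CH2:2][OH:7]>>OC1C[CH2:5]1.[O:7]=[CH2:2]`. The reactant `[OH:7][CH2:2][C@H:5]1C[C@H]1O` is a cyclopropane with a hydroxyl group on one ring carbon and a hydroxymethyl group on the neighbouring ring carbon, C5. In the products the hydroxymethyl group is gone as `[CH2:2]=[O:7]`, and `OC1C[CH2:5]1` remains. On the drawing, C2-C5 breaks, O7-H7 breaks, C5-H7 forms, and O7-C2 rises to a double bond. The four reacting atoms C5, C2, O7 and H7 close a ring of four at the transition state.

The forecaster reasoned that a ring this small would align the hydrogen transfer poorly. It thought that H7 could not sit on the axis of either the breaking or the forming bond, and that the new bond to C5 would become strong only near the product side. The barrier should therefore be very high, in the forecaster's view. The forecaster judged that the second hydroxyl group would count for almost nothing. It argued that the cyclopropane ring would strengthen both the bond given up at C5 and the bond made there, so that the two effects should offset one another. The forecaster held that the step costs energy, and it reasoned that the transition state should therefore look like the products. It expected C2-C5 to be stretched a great deal and O7-H7 to be clearly stretched.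

Now the geometry of the calculation. The reactant has a C2-C5 distance of 1.52 Å in the reactant as the data set optimised it and an O7-H7 distance of 0.98 Å. The saddle point shows C5-H7 at 1.33 Å and O7-H7 at 1.39 Å and C2-C5 at 1.90 Å at the transition state. The product side has a C5-H7 distance of 1.09 Å in the products as the data set optimised them together.

For how far each bond has changed a yardstick is needed: bond orders are Wiberg bond orders in the IAO basis and charges are IAO charges, at B3LYP-D3(BJ)/def2-SVP on the data set's geometries. On the two breaking bonds: C2-C5 has made 51% of its change in bond order at the transition state, and O7-H7 has made 73% of its change in bond order. On the forming bond: C5-H7 has made 35% of its change in bond order. Set against each of the breaking bonds: O7-H7 is further along than C5-H7 at the transition state, and at the transition state, C5-H7 is less advanced than C2-C5. Over the three of them, the three forming and breaking bonds have made 53% of their change in bond order on average at the transition state. The calculation also gives a bond order of 1.21 for O7-C2 and a synchronicity of 0.81 at the transition state. The charges at the ring carbon are -0.14 e on C5 in the reactant as the data set optimised it and -0.33 e on C5 at the transition state.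

For the energies, the level is B97-D3/def2-mSVP in the gas phase and the energies are given in electronic energy with zero-point energy, unless something else is named; a barrier is counted from the reactant as the data set optimised it. The energies at B97-D3/def2-mSVP are those of the data set of Grambow, Pattanaik and Green; the set checked that the motion of the imaginary mode fits the bonds that change and reports no path followed down from the saddle point; bond orders, charges and any energy named at B3LYP-D3(BJ)/def2-SVP are ours, on the data set's geometries. The calculation gives a 78.5 kcal/mol barrier in electronic energy with zero-point energy at B97-D3/def2-mSVP in the gas phase (above the reactant as the data set optimised it). For the two sides it gives a reaction energy of 6.8 kcal/mol in electronic energy with zero-point energy at B97-D3/def2-mSVP in the gas phase (between the two sides as the data set optimised them). For the back reaction it gives a 71.8 kcal/mol reverse barrier in electronic energy with zero-point energy at B97-D3/def2-mSVP in the gas phase (above the products as the data set optimised them together, as one complex).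

Now the verdicts, item by item. On the height of the barrier: the blind forecast of 80.0 kcal/mol for the barrier in electronic energy with zero-point energy at B97-D3/def2-mSVP in the gas phase (above the reactant as the data set optimised it) came out 1.5 kcal/mol too high, which counts as a hit. On the look of the transition state: the blind forecast that the transition state would be late does not hold: the transition state is central. On the bond from oxygen to the moving hydrogen: the blind forecast of 1.30 Å for O7-H7 at the transition state came out 0.09 Å too short, which counts as a hit. On the carbon-carbon bond: the forecast of 2.15 Å for C2-C5 came out 0.25 Å too long.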